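Are the new bonds of this step equally long at the saddle point, and what does reaching that structure cost? The reaction as drawn is `c12c(cc(cc1)-c1ccncc1)C(=O)N(CC2)CC(N[C@H]([C:7]#[CH:8])CC(O)=O)=O.c1c(ccc(F)c1)C[N:5]=[N+:1]=[N-:6]>>c1cc(ccc1C[n:5]1[n:1][n:6][c:7]([C@H](CC(O)=O)NC(=O)CN2C(c3c(ccc(-c4ccncc4)c3)CC2)=O)[cH:8]1)F`. The drawing shows a cycloaddition of an azide to a terminal alkyne that gives the 1,4-triazole.

Begin with the labels. C8 is the terminal alkyne carbon and carries only its hydrogen. C7, the other alkyne carbon, carries a stereogenic carbon, which holds an amide nitrogen and a methylene group joined to the carboxylic acid. The lactam and the pyridine ring lie beyond that amide. In the azide, N5 carries the fluorobenzyl methylene, N1 is the central nitrogen with the formal positive charge, and N6 is the terminal nitrogen with the formal negative charge. C8-N5 and C7-N6 have to form, and nothing is drawn as breaking. The product holds a five-membered triazole ring. Both geometries and energies were obtained with OrbMol v2 (a neural network potential). The potential imitates ωB97M-V/def2-TZVPD. Geometries and energies both carry a correction from a small network trained on similar steps at the potential's target DFT level.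

One carbon of the alkyne carries a substituent and the other carries hydrogen. Does that difference appear in the distances to the azide nitrogens at the transition state? The computed transition state has lengths of 2.13 Å for C8-N5 and 2.15 Å for C7-N6 at the saddle. How do those distances stand against the finished bonds? The product has a C8-N5 distance of 1.35 Å in the path's last minimum and C7-N6 measuring 1.36 Å at the product end of the path.

Distances alone leave open how much bonding exists between the atoms. Here, charges and Wiberg bond orders come from GFN2-xTB. What do the new bonds carry at the transition state? The structure shows C8-N5 with a bond order of 0.26 at the saddle and C7-N6 with a bond order of 0.27. And what of the bonds within each partner? The drawn triple bond of the alkyne appears as C8-C7 with a bond order of 2.58. The azide nitrogens have N5-N1 with a bond order of 1.47 and N1-N6 with a bond order of 2.08.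

The energy remains open: how large is the barrier, and where does the step come out? For what comes now, the text has one convention: gas-phase electronic energy is meant, measured from the complex of both partners. The step faces a barrier of 22.4 kcal/mol. For the step as a whole, the calculation shows an energy change of -75.2 kcal/mol between the two end minima. The start is one located arrangement of the partners, in one conformer, which need not be the lowest.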